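`C[Si-:3](C)[S@@H+:2]C1(c2c(F)c(F)c(F)c(F)c2F)CC1>>C[SiH:3](C)[S:2]C1(c2c(F)c(F)c(F)c(F)c2F)CC1`

`C[Si-:3](C)[S@H+:2]C1(c2cccc(Cl)c2)CC1>>C[SiH:3](C)[S:2]C1(c2cccc(Cl)c2)CC1`

The two reactions shown share their class: either one, taken from left to right as drawn, is a shift of a hydrogen from sulfur to silicon in the Lewis adduct of a silylene with a single thiol molecule, the second half of the insertion into the S-H bond, computed in the gas phase.

One group separates the two reactions: the aryl ring. The pentafluorophenyl member has fluorine on all five free positions of that ring; the 3-chlorophenyl member has a single chlorine, meta to the ring's point of attachment. One account of the reacting atoms does for both members.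

Left-hand side: Si3 carries two methyl groups and a formal negative charge. It is bonded to S2, which carries a formal positive charge, H2 and a carbon of a cyclopropane ring. That ring has three carbons, and the aryl group stands on the same ring carbon as the sulfur.

Right-hand side: the former H2 is on Si3, and S2 has two bonds, one to Si3 and one to the ring carbon. Neither S2 nor Si3 carries a formal charge here. So the right-hand side has a new bond, Si3-H2, and S2-H2 is lost. That is the whole of the drawn bond change, and it is the same in both members.

Position of the changed group, on either side of each reaction: the aryl group is on none of the atoms whose bonds change, and it is next to none of them. It is bonded to the cyclopropane carbon, and that carbon is bonded to S2. One carbon stands between the aryl group and S2, and two atoms stand between the aryl group and Si3.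

The four reaction energies are electronic energies, computed for the gas phase; a difference of 1.0 kcal/mol or less is too close to call; above that, the lower reaction energy is the more negative or less positive one; reactants and products keep the structures optimised at B3LYP-D3(BJ)/def2-SVP, at whichever level their energy is computed; one definition serves both members: right-hand side less left-hand side, taken between the reactant and the product, each at its lowest located minimum.

For the reaction energy at B3LYP-D3(BJ)/def2-SVP the calculation returns -53.9 kcal/mol for the pentafluorophenyl member and -53.5 kcal/mol for the 3-chlorophenyl member: too close to call, the difference being 0.4 kcal/mol.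

At ωB97M-V/def2-TZVP, -57.4 kcal/mol is computed as the reaction energy of the pentafluorophenyl member, -55.8 kcal/mol as that of the 3-chlorophenyl member: a difference of 1.6 kcal/mol, and the pentafluorophenyl member lies lower.

On paper, the 3-chlorophenyl member's reaction forwards and the pentafluorophenyl member's backwards add up to an exchange, whose energy is the 3-chlorophenyl member's reaction energy less the pentafluorophenyl member's.

The step from B3LYP-D3(BJ)/def2-SVP to ωB97M-V/def2-TZVP changes the reaction energy of the pentafluorophenyl member by -3.5 kcal/mol and that of the 3-chlorophenyl member by -2.3 kcal/mol; that takes the difference from +0.4 kcal/mol to +1.6 kcal/mol: a change of 1.2 kcal/mol.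

From 117 reactions of this class 123 pairs were formed and counted: a reaction energy shifts by 1.4 kcal/mol in the median, a difference by 0.4 kcal/mol (sizes only); eight in ten differences change by 0.7 kcal/mol at most; for the 60 pairs that can be ranked at B3LYP-D3(BJ)/def2-SVP, the ranking at ωB97M-V/def2-TZVP is the same in 49, reversed in none and too close to call in 11; this pair was itself counted for the class.

For one more pair from the class, take the difference as it stands at B3LYP-D3(BJ)/def2-SVP and use that value at ωB97M-V/def2-TZVP: eight pairs out of ten stay within 0.7 kcal/mol; the lower member stays the lower in 49 of 60 pairs that can be ranked; a difference changes by 0.4 kcal/mol in the median, a reaction energy on its own shifts by 1.4 kcal/mol: at least twice as much; agreement between the two settings is counted; the accuracy of either level is a separate matter.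

This pair: a change of 1.2 kcal/mol in the difference, outside the 0.7 kcal/mol that covers eight pairs in ten; no ranking can be given at B3LYP-D3(BJ)/def2-SVP; at ωB97M-V/def2-TZVP the pentafluorophenyl member is the lower.

How often such an estimate holds was counted on some computed cases of the class; for further cases it may hold less often.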